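Two bonds define this rearrangement, read off the drawn structures: `C/[N:3]=[N:7]\[CH2:4][NH2:2]>>C[N:3]([N:7]=[CH2:4])[NH2:2]`. The reactant is an azo compound with a methyl group on one nitrogen and an aminomethyl group on the other; the product is a hydrazone of formaldehyde whose inner nitrogen bears the methyl and an amino group. N2-N3 forms and C4-N2 breaks, and the reacting atoms make up a ring of four atoms at the transition state.

The Wiberg bond orders (IAO basis, at B3LYP-D3(BJ)/def2-SVP) of the bonds that change, each at the reactant end of the path, at the transition state and at the product end: N2-N3 0.02, 0.79, 1.01; C4-N2 1.03, 0.84, 0.01; C4-N7 0.97, 1.18, 1.85; N7-N3 1.97, 1.10, 1.13. The amino nitrogen N2 is bonded to the methylene carbon C4 in the reactant and to the methyl-bearing nitrogen N3 in the product, and in the calculation among the bonds that form or break the one furthest along at the transition state is N2-N3, which forms, at 77% of its change in bond order; the one least far along is C4-N2, which breaks, at 19%. Over the bonds that form or break (N2-N3 and C4-N2), and not over those that only change their order, the synchronicity at the transition state comes to 0.39; at 1 all of them would have gone through the same share of their change in bond order.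

The IAO charges on the labelled atoms, at B3LYP-D3(BJ)/def2-SVP, in e, again at the reactant end of the path, the transition state and the product end: N2 -0.55, -0.28, -0.46; C4 -0.06, 0.01, -0.21; N7 -0.13, -0.51, -0.17; N3 -0.09, -0.03, -0.01. N7 is the azo nitrogen that carries the methylene group and lies between C4 and N3 in both drawings, while N2 is the nitrogen of the amino group; for these two atoms the calculation finds that at the transition state N7 is more negative than at the reactant end of the path, by 0.38 e, and than at the product end, by 0.34 e; at the transition state N2 is more positive than at the reactant end of the path, by 0.27 e, and than at the product end, by 0.18 e. Added up over the changing bonds that end at one atom, the Wiberg orders at the reactant end of the path, at the transition state and at the product end come to: N7 (C4-N7 and N7-N3): 2.94, 2.28, 2.98, lowest at the transition state; N2 (N2-N3 and C4-N2): 1.05, 1.63, 1.02, highest at the transition state. Of every 100 labelled atoms, in the steps computed for this set as this one was, that have two or more changing bonds and are more negative at the transition state than at either end of the path, the sum of these bonds' orders is lowest at the transition state, by 0.10 or more against both ends, in 95, neither lowest nor highest by that much in 5, and highest in 0; N7 is one of the 95 with the lowest sum at the transition state. For the passage of the amino group from C4 to N3 through the four-atom ring the calculation gives an 81.4 kcal/mol barrier in electronic energy above the minimum at the reactant end of the path at ωB97M-V/def2-TZVP//B3LYP-D3(BJ)/def2-SVP in the gas phase.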